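`C[C:2]#[N+:4][N-:7][C:1](c1ccc([N+](=O)[O-])cc1)=[O:9]`

A methyl group sits on C2 and a para-nitrophenyl group sits on C1 in the reaction `C[C:2]#[N+:4][N-:7][C:1](c1ccc([N+](=O)[O-])cc1)=[O:9]>>C[c:2]1[n:4][n:7][c:1](-c2ccc([N+](=O)[O-])cc2)[o:9]1`. C2 has two neighbours as drawn: the methyl carbon and N4, to which it is joined by a triple bond. C1 has three neighbours: a carbon of the benzene ring, N7 and O9, and its bond to O9 is drawn double. The nitro group stands on the benzene ring at the position opposite the carbon that holds C1, outside the chain of reacting atoms. N4, N7 and O9 bear no substituents of their own. The drawing puts a formal positive charge on N4 and a formal negative charge on N7. The nitro group carries its own pair of formal charges, and it appears unchanged on the right-hand side. As drawn, from left to right, this step is a ring closure of an N-acyl nitrile imine to a 1,3,4-oxadiazole.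

The reacting chain runs C2, N4, N7, C1, O9: five atoms in a row, with C2 and O9 at its two ends. Joining those two ends closes a ring. The product holds a five-membered ring of two carbons, two adjacent nitrogens and one oxygen, with a methyl group on one carbon and a para-nitrophenyl group on the other. One new bond appears: C2-O9 forms, between the carbon that holds the methyl group and the oxygen of the acyl group. No bond is drawn as breaking. The remaining changes are changes of bond order along the chain. C2-N4 goes from a triple bond to a double bond. C1-O9 drops to a single bond. N7-C1 rises to a double bond. N4 and N7 stay bonded to each other, and the product is drawn with no formal charge on either of them. Reactant and product hold the same atoms: one molecule goes in and one molecule comes out. In the product, O9 has two neighbours, C1 and C2, and C2 has three: the methyl carbon, N4 and O9.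

Energies are electronic, at B3LYP-D3(BJ)/def2-SVP in the gas phase, counted from the minimum at the reactant end of the path; how far a bond has come means the share made of its change in Wiberg bond order between the path's two ends. 7.2 kcal/mol is the barrier, -30.8 kcal/mol the reaction energy. At the saddle point C2-O9 measures 2.30 Å (bond order 0.22). 16%: so far the forming bond has come at the saddle point; over 44 steps of the class, computed alike, the median is 16%, and the middle eight tenths run from 16% to 17%: this step lies at the lower edge of that span, within a point of its end. These steps split at their median reaction energy, -31.9 kcal/mol: the more downhill half has its saddle points at a median of 16%, the other half at 17%: within a point of each other: in this class the two halves do not part; this step is of the less downhill half. Beside two other classes computed alike, from the most downhill on, each with its median reaction energy and the median of how far the bonds have come at its saddle points: this step's class, 44 steps: -31.9 kcal/mol, 16%; a 4 pi electrocyclic ring closure of a pentadienyl cation, 55 steps: -19.9 kcal/mol, 29%; a loss of dihydrogen from a cyclohexa-1,4-diene to an arene, 82 steps: -2.6 kcal/mol, 48%. A next step of this step's class has one point to allow for around the class's median: eight of ten or more of its steps keep within that. With the geometries unchanged, a better level, ωB97M-V/def2-TZVP, gives this step a reaction energy of -38.8 kcal/mol. At ωB97M-V/def2-TZVP the median reaction energy for this step's class would be about -41 kcal/mol in place of -31.9 kcal/mol.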